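`COC(=O)C[N+:2](=[CH2:1])[O-:6].CCS(=O)(=O)[C:5]#[N:9]`

Start with a ring of five atoms: C1, N2 and O6 from one molecule, C5 and N9 from the other. Here is the reaction as drawn: `COC(=O)C[N+:2](=[CH2:1])[O-:6].CCS(=O)(=O)[C:5]#[N:9]>>CCS(=O)(=O)[C:5]1=[N:9][CH2:1][N:2](CC(=O)OC)[O:6]1`. As drawn, from left to right, this step is a 1,3-dipolar cycloaddition of a nitrone to a cyano group.

Read the left side with me. In `[CH2:1]=[N+:2]([O-:6])CC(=O)OC`, C1 is a methylene carbon doubly bonded to N2, and N2 also holds O6 and the chain with the ester group. N2 carries a formal positive charge, O6 a formal negative one. In `CCS(=O)(=O)[C:5]#[N:9]`, C5 is triple-bonded to N9 and carries the ethylsulfonyl group. Now the right side. Two bonds form, C1-N9 and O6-C5. C1-N2 drops to a single bond, and N9-C5, a triple bond on the left, stands as a double bond on the right.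

So how high is the barrier? You will meet several numbers for this one saddle point, all correct, and you need to know what each of them counts. Which kind of energy is meant? And where does the count begin?

One convention first: what follows is electronic energy at ωB97M-V/def2-TZVP on geometries from B3LYP-D3(BJ)/def2-SVP in the gas phase, with each barrier counted from the separated molecules, wherever nothing else is named. On that footing the step faces a 3.5 kcal/mol barrier above the separated molecules, in electronic energy at ωB97M-V/def2-TZVP//B3LYP-D3(BJ)/def2-SVP in the gas phase.

Now bring in the vibrations. With zero-point energy the step faces a 5.7 kcal/mol barrier above the separated molecules, in electronic energy with zero-point energy at ωB97M-V/def2-TZVP//B3LYP-D3(BJ)/def2-SVP in the gas phase. Enthalpy brings a 4.8 kcal/mol barrier above the separated molecules, in enthalpy at ωB97M-V/def2-TZVP//B3LYP-D3(BJ)/def2-SVP in the gas phase. Harmonic free energy brings a 20.0 kcal/mol barrier above the separated molecules, in free energy (harmonic, 1 atm) at ωB97M-V/def2-TZVP//B3LYP-D3(BJ)/def2-SVP in the gas phase.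

What about the soft vibrations? The treatment of low modes after Grimme gives each vibration an entropy between that of a harmonic oscillator and that of a free rotor, and the softer the vibration, the closer to the rotor, while zero-point energy and enthalpy stay harmonic. With that treatment you get a 20.5 kcal/mol barrier above the separated molecules, in free energy (low modes after Grimme, 1 atm) at ωB97M-V/def2-TZVP//B3LYP-D3(BJ)/def2-SVP in the gas phase.

And the standard state? Take the harmonic modes again and you read an 18.1 kcal/mol barrier above the separated molecules, in free energy (harmonic, 1 M) at ωB97M-V/def2-TZVP//B3LYP-D3(BJ)/def2-SVP in the gas phase. The treatment after Grimme, at that same standard state, brings an 18.6 kcal/mol barrier above the separated molecules, in free energy (low modes after Grimme, 1 M) at ωB97M-V/def2-TZVP//B3LYP-D3(BJ)/def2-SVP in the gas phase.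

Now move the zero. Two partners can form a complex, and that minimum at the reactant end of the path is a starting point of its own. From there the calculation has a 13.2 kcal/mol barrier above the complex of the two partners, in electronic energy at ωB97M-V/def2-TZVP//B3LYP-D3(BJ)/def2-SVP in the gas phase. For harmonic free energy, the same starting point brings a 16.3 kcal/mol barrier above the complex of the two partners, in free energy (harmonic, 1 M) at ωB97M-V/def2-TZVP//B3LYP-D3(BJ)/def2-SVP in the gas phase. How far apart do the two zeros lie? Counted from the complex of the two partners the barrier in electronic energy at B3LYP-D3(BJ)/def2-SVP in the gas phase is 15.2 kcal/mol higher than counted from the separated molecules. Keep basis-set superposition in mind: with a double-zeta basis, partners that sit close use each other's basis functions, so the complex and the saddle point both come out a few kcal/mol too low relative to the separated molecules.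

Where does the step lead? The step shows a reaction energy that comes to -23.1 kcal/mol between the minima at the two ends of the path, in electronic energy at B3LYP-D3(BJ)/def2-SVP in the gas phase. The same path shows a reaction energy that comes to -25.8 kcal/mol between the minima at the two ends of the path, in electronic energy at ωB97M-V/def2-TZVP//B3LYP-D3(BJ)/def2-SVP in the gas phase.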